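Two bonds have to be made in `CC(=O)/[CH:4]=[N+:8](\C)[CH2-:2].C/[CH:5]=[CH:7]/C(F)(F)F>>CC(=O)[C@@H:4]1[N:8](C)[CH2:2][C@@H:7](C(F)(F)F)[C@@H:5]1C`: C4-C5 and C2-C7, both between carbon atoms. No bond has to break. C5-C7 drops to a single bond, and the double bond between C4 and N8 is drawn single in the product.

As drawn, from left to right, this step is a 1,3-dipolar cycloaddition of an azomethine ylide to an alkene.

In the azomethine ylide, N8 carries the formal positive charge and its methyl group, while the methylene end C2 carries the formal negative charge. C4, the other carbon joined to N8, bears the acetyl group. In the alkene, C5 bears a methyl group and C7 a trifluoromethyl group. The new bonds therefore join the acetyl-bearing C4 to the methyl-bearing C5, and the methylene carbon C2 to C7, the carbon with the trifluoromethyl group. The product as drawn holds a five-membered ring with one nitrogen atom in it. In that product N8 and C2 carry no formal charge, and C4, C5 and C7 are drawn with defined configuration. The transition state has the endo shape, with the methyl group on the alkene as reference group, and it is s-cis in the carbonyl group on C4.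

Three things stand open: the place of the transition state on the path, the height of the barrier, and the extent of the bond changes at the transition state.

Unless something else is named, barriers are counted from the complex of the two partners and given in electronic energy, in the gas phase, at B3LYP-D3(BJ)/def2-SVP. Throughout, charges are IAO charges and bond orders are Wiberg bond orders in the IAO basis.

Where on the path does the transition state lie? The transition state comes at 42% of the stretch of the path in which the bonds change. The atoms to look at there are C4 and C5 on one side, C2 and C7 on the other. The point at 42% of the stretch of the path in which the bonds change has an electronic energy at B3LYP-D3(BJ)/def2-SVP in the gas phase of 6.8 kcal/mol above the complex of the two partners, with 2.39 Å for C4-C5 (bond order 0.29), 2.33 Å for C2-C7 (0.31).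

How high is the barrier? In the calculation the climb comes to a barrier of 6.8 kcal/mol in electronic energy above the complex of the two partners at B3LYP-D3(BJ)/def2-SVP in the gas phase. Beside it stands a barrier of 8.3 kcal/mol in electronic energy above the complex of the two partners at ωB97M-V/def2-TZVP//B3LYP-D3(BJ)/def2-SVP in the gas phase.

How far have the bond changes come at the transition state? Judged by how far the bond changes have come at the transition state, 30% on average (under 40% early, over 60% late), the transition state is early; the per cent of the stretch says where it lies on the way, which is another measure. The path has a single stage.

The atoms C4, C5, C2 and C7 are the ones to read once more, now on the far side of the transition state. The point at 77% of the stretch of the path in which the bonds change has an electronic energy at B3LYP-D3(BJ)/def2-SVP in the gas phase of 8.3 kcal/mol below the complex of the two partners, with 1.99 Å for C4-C5 (bond order 0.69), 1.88 Å for C2-C7 (0.77). From the point at 77% of that stretch the energy has 30.0 kcal/mol yet to fall to the minimum at the product end of the path. The step as a whole carries a -38.3 kcal/mol reaction energy in electronic energy between the minima at the two ends of the path at B3LYP-D3(BJ)/def2-SVP in the gas phase. For steps of this kind the more reliable ωB97M-V/def2-TZVP puts the reaction energy about 9 kcal/mol lower than B3LYP-D3(BJ)/def2-SVP does, which would make it about -47 kcal/mol for this step.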